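I start with what the forecaster could see. It had the structures, the bonds that change, the level, the medium and the question. It had no number from the calculation. I begin with the same drawing: `O=c1o[cH:7][cH:5][cH:4][cH:1]1.COC(=O)[C:6](CO)=[CH2:3]>>COC(=O)[C@@:6]1(CO)[C@H:7]2OC(=O)[C@H:1]([CH:4]=[CH:5]2)[CH2:3]1`.

As drawn, from left to right, this step is a Diels-Alder reaction of a 2-pyrone with an alkene.

Partner A is `O=c1[cH:1][cH:4][cH:5][cH:7]o1`, which bears C1, C4, C5 and C7, and partner B is `[CH2:3]=[C:6](CO)C(=O)OC`, which bears C3 and C6.

I read the structures. Partner A is a ring. C1 is bonded to the lactone carbonyl carbon, and C7 is bonded to the ring oxygen. C4 and C5 link those two ends. Partner B has the double bond C3-C6. C3 is a methylene end. C6 bears the ester group and the hydroxymethyl group. Two bonds form: C1-C3 and C7-C6. In the drawn product, C4-C5 rises to a double bond. C1-C4, C5-C7 and C3-C6 each drop to a single bond.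

Now the forecast. The forecaster reasoned that the ester group would pull density away from C3 and make that open methylene carbon the electrophilic end of the alkene. It reasoned that C1 would be the diene end easier to reach. It thought that C6 would be hard to approach, with two groups on it and a quaternary center in the making. It expected C1-C3 to be the shorter bond at the transition state, and it expected C7-C6 to stay clearly longer. The forecaster also guessed a barrier height from the complex of the two partners. It reasoned that the ring of partner A would have to give up its delocalization, and it thought that partner B would be only modestly activated. It pictured one forming bond advanced and the other just beginning, and it concluded that the transition state would be central overall.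

I turn to the calculation and take the geometry before anything else. The saddle point has a single imaginary frequency of 458i cm-1, and along the path the bonds change in one stage.

I take the bond at the methylene end now. The optimised structure has C1-C3 measuring 2.10 Å at the transition state. The forecast of 2.17 Å for C1-C3 was 0.07 Å too long, which counts as a hit.

Next I look at the bond to the substituted carbon. The same structure has C7-C6 measuring 2.29 Å. The forecast of 2.60 Å for C7-C6 was 0.31 Å too long.

For scale, I note C1-C3 measuring 1.56 Å at the product end of the path and C7-C6 measuring 1.57 Å.

How far have the two forming bonds come? Charges are IAO charges and bond orders are Wiberg bond orders in the IAO basis, at B3LYP-D3(BJ)/def2-SVP. I read C1-C3 with a bond order of 0.45 at the transition state and C7-C6 with a bond order of 0.31. Around the ring I read C4-C5 with a bond order of 1.50, C1-C4 with a bond order of 1.31 and C5-C7 with a bond order of 1.36. On the alkene I read C3-C6 with a bond order of 1.39. C1-C3 stands at 47% of its change in bond order, and C7-C6 stands at 34% of its change in bond order. On average the two forming bonds stand at 40% of their change in bond order. I also note a synchronicity of 0.84 at the transition state. The blind forecast that the transition state would be central holds: the transition state is central.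

Energies are the last question. Unless something else is named, an energy here is an electronic energy with zero-point energy at ωB97M-V/def2-TZVP on geometries from B3LYP-D3(BJ)/def2-SVP in the gas phase, and a barrier is counted from the complex of the two partners.

I split the cost of reaching the saddle point. The calculation gives 21.4 kcal/mol of electronic energy to distort partner A into its transition-state shape at B3LYP-D3(BJ)/def2-SVP in the gas phase. For the other partner, it has 12.2 kcal/mol of electronic energy to distort partner B into its transition-state shape at B3LYP-D3(BJ)/def2-SVP in the gas phase. Against these two costs stands an electronic interaction energy of -24.9 kcal/mol between the two distorted partners at the transition state at B3LYP-D3(BJ)/def2-SVP in the gas phase.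

Across the whole step I get a reaction energy in electronic energy with zero-point energy between the minima at the two ends of the path at ωB97M-V/def2-TZVP//B3LYP-D3(BJ)/def2-SVP in the gas phase that comes to -19.6 kcal/mol.

Now the climb itself. Next comes a barrier of 8.8 kcal/mol in electronic energy above the separated molecules at B3LYP-D3(BJ)/def2-SVP in the gas phase. The figure I commit to is a barrier of 23.6 kcal/mol in electronic energy with zero-point energy above the complex of the two partners at ωB97M-V/def2-TZVP//B3LYP-D3(BJ)/def2-SVP in the gas phase. The blind forecast of 24.0 kcal/mol for the barrier in electronic energy with zero-point energy above the complex of the two partners at ωB97M-V/def2-TZVP//B3LYP-D3(BJ)/def2-SVP in the gas phase was 0.4 kcal/mol too high, which counts as a hit.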